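`COC(=O)[c:5]1o[cH:6][cH:1][cH:2]1.c1coc(C[CH:3]=[O:4])n1`

The ester group sits on C5, next to the ring oxygen of the furan, and C6 stands on the other side of that oxygen with a hydrogen on it. In the second molecule, C3 is an aldehyde carbon double-bonded to O4, and a methylene group joins it to the oxazole ring. The step as drawn is `COC(=O)[c:5]1o[cH:6][cH:1][cH:2]1.c1coc(C[CH:3]=[O:4])n1>>COC(=O)[C@:5]12O[C@H:6]([CH:1]=[CH:2]1)[C@H:3](Cc1ncco1)[O:4]2`. The step drawn here, read from left to right, is a hetero-Diels-Alder reaction of a diene with a heterodienophile. Two bonds form, C6-C3 and C5-O4. C3-O4 drops to a single bond, C1-C2 rises to a double bond, and C6-C1 and C2-C5 drop to single bonds.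

The forecaster reasoned that a carbonyl would be a poor partner for this ring closure. It reasoned that the ester group would make the furan less willing still and that the two components would be mismatched. The forecaster concluded that the ester would also offer some polar stabilization, which should take a little off the barrier. For the reaction energy, the forecaster reasoned that two new single bonds would replace a carbon-oxygen pi bond and the stabilization of the furan ring. It expected a net release of energy. The forecaster judged that the weakness of the bridged acetal would limit that release.

For the energies that follow, unless something else is named, barriers are counted from the separated molecules and given in electronic energy, in the gas phase, at ωB97M-V/def2-TZVP//B3LYP-D3(BJ)/def2-SVP. The transition state is endo, and its reacting atoms form a ring of six atoms. The calculation assigns this saddle point a 23.7 kcal/mol barrier at ωB97M-V/def2-TZVP//B3LYP-D3(BJ)/def2-SVP in the gas phase, in electronic energy, above the separated molecules. The blind forecast of 29.0 kcal/mol for the barrier in electronic energy above the separated molecules at ωB97M-V/def2-TZVP//B3LYP-D3(BJ)/def2-SVP in the gas phase came out 5.3 kcal/mol too high.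

Zero-point energy is the vibrational energy that a molecule keeps even at absolute zero. Including it brings a 25.5 kcal/mol barrier at ωB97M-V/def2-TZVP//B3LYP-D3(BJ)/def2-SVP in the gas phase, in electronic energy with zero-point energy, above the separated molecules. At the level of the geometry, going from electronic energy to electronic energy with zero-point energy at B3LYP-D3(BJ)/def2-SVP in the gas phase raises the barrier, counted from the separated molecules, by 1.8 kcal/mol. The next kind of energy yields a 24.7 kcal/mol barrier at ωB97M-V/def2-TZVP//B3LYP-D3(BJ)/def2-SVP in the gas phase, in enthalpy, above the separated molecules. The step to free energy brings a 38.3 kcal/mol barrier at ωB97M-V/def2-TZVP//B3LYP-D3(BJ)/def2-SVP in the gas phase, in free energy (harmonic, 1 atm), above the separated molecules. Going from electronic energy to free energy (harmonic, 1 atm) at B3LYP-D3(BJ)/def2-SVP in the gas phase raises the barrier, counted from the separated molecules, by 14.6 kcal/mol. Treating the low modes after Grimme yields a 39.8 kcal/mol barrier at ωB97M-V/def2-TZVP//B3LYP-D3(BJ)/def2-SVP in the gas phase, in free energy (low modes after Grimme, 1 atm), above the separated molecules. Going from electronic energy to free energy (low modes after Grimme, 1 atm) at B3LYP-D3(BJ)/def2-SVP in the gas phase raises the barrier, counted from the separated molecules, by 16.1 kcal/mol. The standard state comes last, and the harmonic treatment then yields a 36.4 kcal/mol barrier at ωB97M-V/def2-TZVP//B3LYP-D3(BJ)/def2-SVP in the gas phase, in free energy (harmonic, 1 M), above the separated molecules. Going from electronic energy to free energy (harmonic, 1 M) at B3LYP-D3(BJ)/def2-SVP in the gas phase raises the barrier, counted from the separated molecules, by 12.7 kcal/mol. With the low modes after Grimme, the same change of state brings a 37.9 kcal/mol barrier at ωB97M-V/def2-TZVP//B3LYP-D3(BJ)/def2-SVP in the gas phase, in free energy (low modes after Grimme, 1 M), above the separated molecules. Going from electronic energy to free energy (low modes after Grimme, 1 M) at B3LYP-D3(BJ)/def2-SVP in the gas phase raises the barrier, counted from the separated molecules, by 14.2 kcal/mol.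

Turning to the level of theory, keeping the structures of the saddle point and of the minima on both sides as B3LYP-D3(BJ)/def2-SVP gave them, the barrier in electronic energy above the separated molecules in the gas phase is 22.8 kcal/mol at B3LYP-D3(BJ)/def2-SVP, 29.5 kcal/mol at B3LYP/6-31G(d), 19.1 kcal/mol at PBE0-D3(BJ)/def2-SVP, 26.8 kcal/mol at ωB97X-D/def2-TZVP and 23.7 kcal/mol at ωB97M-V/def2-TZVP. Set against the geometry's own level, from B3LYP-D3(BJ)/def2-SVP to B3LYP/6-31G(d)//B3LYP-D3(BJ)/def2-SVP the barrier, counted from the separated molecules, rises by 6.7 kcal/mol; both barriers are in electronic energy in the gas phase. In the same comparison, from B3LYP-D3(BJ)/def2-SVP to PBE0-D3(BJ)/def2-SVP//B3LYP-D3(BJ)/def2-SVP the barrier, counted from the separated molecules, falls by 3.7 kcal/mol; both barriers are in electronic energy in the gas phase. Finally, from B3LYP-D3(BJ)/def2-SVP to ωB97X-D/def2-TZVP//B3LYP-D3(BJ)/def2-SVP the barrier, counted from the separated molecules, rises by 4.0 kcal/mol; both barriers are in electronic energy in the gas phase.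

Where does the step lead? The path ends with an 8.7 kcal/mol reaction energy at ωB97M-V/def2-TZVP//B3LYP-D3(BJ)/def2-SVP in the gas phase, in electronic energy, between the minima at the two ends of the path. The geometry's own level gives a 16.2 kcal/mol reaction energy at B3LYP-D3(BJ)/def2-SVP in the gas phase, in electronic energy, between the minima at the two ends of the path. The two sides show a 3.5 kcal/mol reaction energy at ωB97M-V/def2-TZVP//B3LYP-D3(BJ)/def2-SVP in the gas phase, in electronic energy, between the separate, relaxed molecules of the two sides. The blind forecast of -9.0 kcal/mol for the reaction energy in electronic energy between the separate, relaxed molecules of the two sides at ωB97M-V/def2-TZVP//B3LYP-D3(BJ)/def2-SVP in the gas phase came out 12.5 kcal/mol too low.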